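Let us start with what stands on the board. One partner is `C=NC`, labelled `C[N:3]=[CH2:1]`: a terminal methylene carbon C1 doubly bonded to N3, and N3 carries a methyl group. The other partner is `NN=O`, labelled `O=[N:9][NH2:5]`: the amino nitrogen N5 is singly bonded to N9, and N9 is doubly bonded to an oxygen. The product is `C[N:3]([CH2:1][NH2:5])[N:9]=O`. Reading one drawing against the other, C1-N5 forms, N3-N9 forms, and N5-N9 breaks. C1-N3 drops to a single bond. The reacting atoms C1, N3, N9 and N5 close a ring of four atoms at the transition state.

Before any number, we note what a forecaster who saw only these drawings made of them. The forecaster reasoned that N3 is the nucleophile, with its lone pair and its methyl group. It reasoned that N9 should be the electrophilic site, since the oxygen next to it would pull density away. From this it expected N3-N9 to change before N5-N9. The forecaster pictured N5 swinging over to C1 only afterwards, so that the path would run in two stages, an addition and then a migration. The forecaster argued that cutting the nitrogen-nitrogen bond should be costly, with no driving force and nothing to steady the developing charges, and it guessed its barrier on those grounds. It reasoned that one bond change would be almost done at the saddle point and that the others would be only partly done, so it expected a central transition state.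

Now we walk the path from the reactant end. Two conventions go up on the board beforehand. For the energies, energies are given in electronic energy at B3LYP-D3(BJ)/def2-SVP in the gas phase, unless something else is named, and a barrier is counted from the complex of the two partners. For the bonds, charges are IAO charges and bond orders are Wiberg bond orders in the IAO basis.

What do the three contacts of the ring look like at the start of the stretch? In the calculation, 1% into the stretch of the path in which the bonds change, the electronic energy at B3LYP-D3(BJ)/def2-SVP in the gas phase stands at 23.4 kcal/mol above the complex of the two partners; C1-N5 is 2.53 Å long (bond order 0.02), N3-N9 is 2.48 Å long (0.03), N5-N9 is 1.39 Å long (1.18).

Next we want the top of the climb and where it sits. On its location we can write that the transition state lies at 36% of the stretch of the path in which the bonds change. The computed profile has a barrier in electronic energy above the complex of the two partners at B3LYP-D3(BJ)/def2-SVP in the gas phase that comes to 52.2 kcal/mol. On the same geometries, the second level yields a barrier in electronic energy above the complex of the two partners at ωB97M-V/def2-TZVP//B3LYP-D3(BJ)/def2-SVP in the gas phase that comes to 56.8 kcal/mol. Regarding the height: the blind forecast of 38.0 kcal/mol for the barrier in electronic energy above the complex of the two partners at B3LYP-D3(BJ)/def2-SVP in the gas phase was 14.2 kcal/mol too low. The blind forecast that the transition state would be central does not hold: judged by how far the bond changes have come, the transition state is early.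

Which of the two bonds at N9 is further on at that point? At the top, N5-N9 is further along than N3-N9 at the transition state. Each of the two has its own midpoint on the path: N5-N9 reaches half of its change at 36% of the stretch of the path in which the bonds change, and N3-N9 reaches half of its change at 66% of that stretch. Turning to the sequence, the blind forecast that N3-N9 would change before N5-N9 along the path does not hold: along the path N3-N9 lags behind N5-N9.

Past the top, we look at the same three contacts once again, on the product side. There, 75% into the stretch of the path in which the bonds change, the electronic energy at B3LYP-D3(BJ)/def2-SVP in the gas phase stands at 22.6 kcal/mol above the complex of the two partners; C1-N5 is 1.47 Å long (bond order 0.99), N3-N9 is 1.77 Å long (0.75), N5-N9 is 2.22 Å long (0.16).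

What remains is the form of the path as a whole. The blind forecast that the path would run in two stages does not hold: the path runs in one stage.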